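Let us put on the board what the forecaster could see, and what stayed hidden. Visible were the two drawings, the list of bonds that change, and the kind of calculation that was asked for. Hidden was every number. The starting material is `C[C:9]1=[N:6][C:2](=O)[NH:5]C1`, a ring of five atoms in which N5 is bonded to the carbonyl carbon C2 and, through a methylene group, is tied to C9. C9 carries a methyl group and a double bond to N6, and N6 in turn is bonded to C2. The product is `C[C:9]1([N:6]=[C:2]=O)C[NH:5]1`. Here N5, C9 and the methylene carbon make a ring of three atoms, and N6 hangs on C9 as part of an isocyanate group. Reading one drawing against the other, N5-C9 forms and N5-C2 breaks. C9-N6 drops to a single bond, and C2-N6 rises to a double bond. The reacting atoms N5, C2, N6 and C9 form a ring of four atoms at the saddle point, and no second molecule takes part.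

Now the reasoning from the drawings alone. The forecaster reasoned that the nitrogen lone pair of N5 is shared with the carbonyl group, so that N5-C2 should be a strong bond to pull apart. It reasoned that closing a ring of three atoms should be costly, and that the transition state would already pay for much of this while N5 swings across toward C9. The forecaster thought that the new isocyanate group would give some energy back, and that the methyl group on C9 would help only slightly. On balance it expected a strongly uphill reaction with a high barrier. From the uphill course the forecaster concluded that the transition state should lie on the product side. It therefore expected N5-C9 to be advanced there and N5-C2 to be stretched, with the forming distance guessed as the shorter of the two.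

We turn to the geometry of the saddle point. The calculation gives N5-C9 at 1.74 Å and N5-C2 at 1.63 Å at the transition state. For reference, the calculation gives N5-C2 measuring 1.38 Å at the reactant end of the path, and at the other end N5-C9 measuring 1.45 Å at the product end of the path. Put side by side, N5-C2 at the transition state, 1.63 Å, is shorter than N5-C9, 1.74 Å. The guess that the forming distance would be the shorter of the two does not hold. The saddle point carries a single imaginary frequency of 578i cm-1, and in that motion N5-C9 makes up 67% of the stretching of the two forming and breaking bonds in the imaginary mode.

How far have the bonds come? A word on definitions: charges are IAO charges and bond orders are Wiberg bond orders in the IAO basis, at B3LYP-D3(BJ)/def2-SVP. On that footing the calculation gives N5-C9 with a bond order of 0.56 at the transition state and N5-C2 with a bond order of 0.68. The two flanking bonds appear as C9-N6 with a bond order of 1.17 and C2-N6 with a bond order of 1.38. Expressed as progress, N5-C9 stands at 57% of its change in bond order, and N5-C2 stands at 41% of its change in bond order. On average, the two forming and breaking bonds have made 49% of their change in bond order on average. As for the course of the reaction, the path runs in one stage.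

Only now do we need energies, and a convention for them: unless something else is named, an energy here is an electronic energy at ωB97M-V/def2-TZVP on geometries from B3LYP-D3(BJ)/def2-SVP in the gas phase, and a barrier is counted from the minimum at the reactant end of the path. The calculation gives a barrier of 67.3 kcal/mol in electronic energy above the minimum at the reactant end of the path at ωB97M-V/def2-TZVP//B3LYP-D3(BJ)/def2-SVP in the gas phase. How does the choice of functional weigh on that? According to the calculation, on this one geometry the barrier in electronic energy above the minimum at the reactant end of the path in the gas phase comes to 69.0 kcal/mol at B3LYP-D3(BJ)/def2-SVP, 67.3 kcal/mol at M06-2X/def2-TZVP and 67.3 kcal/mol at ωB97M-V/def2-TZVP. Across the whole step the calculation gives a reaction energy of 30.8 kcal/mol in electronic energy between the minima at the two ends of the path at ωB97M-V/def2-TZVP//B3LYP-D3(BJ)/def2-SVP in the gas phase.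

That leaves the four commitments, which we take one by one. On the height of the climb, the blind forecast of 58.0 kcal/mol for the barrier in electronic energy above the minimum at the reactant end of the path at ωB97M-V/def2-TZVP//B3LYP-D3(BJ)/def2-SVP in the gas phase came out 9.3 kcal/mol too low. On the forming bond, the blind forecast of 1.85 Å for N5-C9 at the transition state came out 0.11 Å too long, which counts as a hit. On the breaking bond, the forecast of 2.05 Å for N5-C2 came out 0.42 Å too long. On the place of the saddle point along the path, the blind forecast that the transition state would be late does not hold: the transition state is central.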